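The alkene `CC(C)(C)O/[CH:3]=[CH:5]/C` carries a tert-butoxy group, attached through its oxygen, on C3 and a methyl group on C5, and each of these two carbons keeps one hydrogen. Its partner `[N-:6]=[N+:9]=[O:2]` is an unbranched chain of three atoms without substituents: N6 at one end with a formal negative charge, N9 in the middle with a formal positive charge, and O2 at the other end. The step as drawn is `[N-:6]=[N+:9]=[O:2].CC(C)(C)O/[CH:3]=[CH:5]/C>>CC(C)(C)O[C@@H:3]1[O:2][N:9]=[N:6][C@H:5]1C`. As drawn, from left to right, this step is a 1,3-dipolar cycloaddition of nitrous oxide to an alkene.

Two bonds form, O2-C3 and N6-C5, so the oxygen end of the chain joins the carbon bearing the tert-butoxy group and the nitrogen end joins the carbon bearing the methyl group. C3-C5 drops to a single bond, and O2-N9 drops to a single bond as well. The product is a ring of five atoms, C3, O2, N9, N6 and C5, with both substituents still in their original places. At the saddle point, the reacting atoms form a ring of five atoms.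

The saddle point and the minima on both sides were optimised at B3LYP-D3(BJ)/def2-SVP, and three further levels enter as single points on those structures. How high is the barrier of this step at each level? What does moving from the geometry's own level to another level do to that number? Unless the sentence names something else, read every energy as electronic energy at B3LYP-D3(BJ)/def2-SVP in the gas phase and every barrier as measured from the separated molecules.

Consider the shifts ahead of the barriers themselves. For the first of the single points, set against B3LYP-D3(BJ)/def2-SVP, M06-2X/def2-TZVP//B3LYP-D3(BJ)/def2-SVP raises the barrier, counted from the separated molecules, by 9.2 kcal/mol; both barriers are in electronic energy in the gas phase. For the second, set against B3LYP-D3(BJ)/def2-SVP, ωB97X-D/6-311+G(d,p)//B3LYP-D3(BJ)/def2-SVP raises the barrier, counted from the separated molecules, by 5.1 kcal/mol; both barriers are in electronic energy in the gas phase.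

Now the barriers themselves, beginning at the geometry's own level, where the calculation has an 18.8 kcal/mol barrier at B3LYP-D3(BJ)/def2-SVP in the gas phase, in electronic energy, above the separated molecules. The first single point yields a 28.0 kcal/mol barrier at M06-2X/def2-TZVP//B3LYP-D3(BJ)/def2-SVP in the gas phase, in electronic energy, above the separated molecules. The second yields a 23.9 kcal/mol barrier at ωB97X-D/6-311+G(d,p)//B3LYP-D3(BJ)/def2-SVP in the gas phase, in electronic energy, above the separated molecules. The third single point yields a 19.9 kcal/mol barrier at PBE0-D3(BJ)/def2-SVP//B3LYP-D3(BJ)/def2-SVP in the gas phase, in electronic energy, above the separated molecules.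

What of the two ends of the step, the separated molecules and the ring product? The geometry's own level has a reaction energy of -13.2 kcal/mol at B3LYP-D3(BJ)/def2-SVP in the gas phase, in electronic energy, between the separate, relaxed molecules of the two sides. The first single point comes to a reaction energy of -16.1 kcal/mol at M06-2X/def2-TZVP//B3LYP-D3(BJ)/def2-SVP in the gas phase, in electronic energy, between the separate, relaxed molecules of the two sides. The second comes to a reaction energy of -16.9 kcal/mol at ωB97X-D/6-311+G(d,p)//B3LYP-D3(BJ)/def2-SVP in the gas phase, in electronic energy, between the separate, relaxed molecules of the two sides. The third comes to a reaction energy of -17.8 kcal/mol at PBE0-D3(BJ)/def2-SVP//B3LYP-D3(BJ)/def2-SVP in the gas phase, in electronic energy, between the separate, relaxed molecules of the two sides.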